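Which bonds have to be made and broken in `C/[N+:8]([CH2-:3])=[CH:4]\C#N.C[CH:9]=[CH2:7]>>C[N:8]1[CH2:3][CH2:7][C@H:9](C)[C@@H:4]1C#N`? C4-C9 and C3-C7 form, C9-C7 drops to a single bond, and no bond breaks outright.

The step drawn here, read from left to right, is a 1,3-dipolar cycloaddition of an azomethine ylide to an alkene.

Take the left-hand partner, `C/[N+:8]([CH2-:3])=[CH:4]\C#N`, and you find three heavy atoms in a row: C3, N8 and C4. What does each of them carry? C3 is a methylene end with a formal negative charge. N8 has the formal positive charge and bears a methyl group, and a double bond joins it to C4. C4 bears one hydrogen and the cyano group.

Now the other partner, `C[CH:9]=[CH2:7]`, which is propene. Its double bond runs between C9 and C7. C7 is the terminal methylene carbon with two hydrogens, and C9 bears one hydrogen and a methyl group.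

Which end meets which? The methylene end C3 of the ylide pairs with the methylene carbon C7 of the alkene, and C4, with its cyano group, pairs with C9, with its methyl group.

What do you get? You get `C[N:8]1[CH2:3][CH2:7][C@H:9](C)[C@@H:4]1C#N`, a five-membered ring that holds N8 and the four carbons C3, C7, C9 and C4, with no formal charge on any atom. N8 now has three single bonds, and the double bond it had to C4 is gone. C4 and C9 are neighbours in the ring, each drawn as a stereocentre. The saddle point of this step has the endo shape.

Barriers from the complex of the two partners, in electronic energy, in the gas phase, on geometries optimised at B3LYP-D3(BJ)/def2-SVP. From the separated molecules this step's barrier at B3LYP-D3(BJ)/def2-SVP reads -0.3 kcal/mol: the minus sign means that the saddle point lies below them; they first bind to a complex 6.3 kcal/mol below them, and from that complex the barriers here are counted. Keep basis-set superposition in mind: with a double-zeta basis, partners that sit close use each other's basis functions, so the complex and the saddle point both come out a few kcal/mol too low relative to the separated molecules. From B3LYP-D3(BJ)/def2-SVP to ωB97M-V/def2-TZVP this step's barrier goes from 6.0 kcal/mol to 8.0 kcal/mol: by +2.0 kcal/mol. Eight of ten of the 308 steps of its class computed alike show a move between +0.4 kcal/mol and +2.5 kcal/mol, with a median of +1.5 kcal/mol: this step lies inside that span. In eight of ten or more of these steps the class's median, added to the barrier at B3LYP-D3(BJ)/def2-SVP, gave the barrier at ωB97M-V/def2-TZVP to within 1.1 kcal/mol: on a next step of the class computed alike allow for that much. This step's own sum, 7.5 kcal/mol, misses its barrier at ωB97M-V/def2-TZVP by 0.5 kcal/mol: within the allowance; without the median added the miss is 2.0 kcal/mol; this step is one of the 308 steps counted.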